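At the reactant end of the path stand two separate molecules, and no bond joins them. In `c1ccc([C:5]#[N+:6][S-:4])cc1` a phenyl ring is bonded to C5, C5 is drawn with a triple bond to N6, and N6 carries S4 through a single bond. N6 bears a formal positive charge and S4 a formal negative charge. In `CO/[CH:2]=[CH:1]/C` the double bond C2-C1 carries a methoxy group on C2 and a methyl group on C1, drawn on opposite sides of that bond, and each of the two carbons bears one hydrogen. The reaction as drawn is `c1ccc([C:5]#[N+:6][S-:4])cc1.CO/[CH:2]=[CH:1]/C>>CO[C@H:2]1[C:5](c2ccccc2)=[N:6][S:4][C@@H:1]1C`. The step drawn here, read from left to right, is a 1,3-dipolar cycloaddition of a nitrile sulfide to an alkene.

Every atom of both molecules ends up in the product, and nothing is drawn as leaving. The product as drawn has a five-membered ring. Its members are C2, C5, N6, S4 and C1, in that sequence around the ring. Two bonds form. C5-C2 forms between the carbon with the phenyl ring and the carbon with the methoxy group. S4-C1 forms between the sulfur and the carbon with the methyl group. C2-C1 drops to a single bond. C5-N6 is drawn triple on the left and double on the right. The formal charges on N6 and S4 are absent from the product as drawn, and C1 and C2 are stereocentres there. The phenyl ring, the methoxy group and the methyl group stay on the carbons that carry them.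

Energies and bond orders now enter. For the path that follows, energies are given in electronic energy at B3LYP-D3(BJ)/def2-SVP in the gas phase and a barrier is counted from the complex of the two partners, unless something else is named. Throughout, by bond order is meant the Wiberg bond order in the IAO basis.

Where does the transition state lie? The transition state lies at 34% of the stretch of the path in which the bonds change. The atoms to look at there are C5, C2, S4 and C1: the point at 34% of the stretch of the path in which the bonds change has an electronic energy at B3LYP-D3(BJ)/def2-SVP in the gas phase of 17.4 kcal/mol above the complex of the two partners, with 2.18 Å for C5-C2 (bond order 0.33), 2.71 Å for S4-C1 (0.27). How high is the barrier? The calculation gives a 17.4 kcal/mol barrier above the complex of the two partners, in electronic energy at B3LYP-D3(BJ)/def2-SVP in the gas phase. Beside it stands a 20.3 kcal/mol barrier above the complex of the two partners, in electronic energy at ωB97M-V/def2-TZVP//B3LYP-D3(BJ)/def2-SVP in the gas phase. How far have the two forming bonds changed at the transition state? The two forming bonds have made 31% of their change in bond order at the transition state, on average: by that measure (under 40% early, over 60% late) it is early; where it lies on the way, in per cent of the stretch, is another measure. Along the path the bonds change in one stage.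

Then attention returns to C5-C2 and S4-C1: the point at 74% of the stretch of the path in which the bonds change has an electronic energy at B3LYP-D3(BJ)/def2-SVP in the gas phase of 3.3 kcal/mol below the complex of the two partners, with 1.68 Å for C5-C2 (bond order 0.86), 2.39 Å for S4-C1 (0.74). At 74% of that stretch the path is not yet at its end: the energy there lies 27.7 kcal/mol above the minimum at the product end of the path. The step has a reaction energy that comes to -31.0 kcal/mol between the minima at the two ends of the path, in electronic energy at B3LYP-D3(BJ)/def2-SVP in the gas phase. With the geometries unchanged, a better level, ωB97M-V/def2-TZVP, gives this step a reaction energy of -41.2 kcal/mol.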